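Question: for the rearrangement `C1[CH2:9][C:4]1([C:2]#[N:3])[OH:7]>>C1[CH2:9][N:3]=[C:2]=[C:4]1[OH:7]`, what would one forecast from the structures alone for the barrier, for the lengths of the two changing bonds and for the position of the transition state, and what does the calculation give?

The forecaster pictured the methylene carbon C9 swinging from the ring carbon over to the nitrogen end of the cyano group. Read off the drawings, the reactant `[N:3]#[C:2][C:4]1([OH:7])C[CH2:9]1` is a three-membered carbon ring whose carbon C4 bears both the hydroxyl group and the cyano group. In the product `[OH:7][C:4]1=[C:2]=[N:3][CH2:9]C1` the ring has five members and holds the nitrogen. C4-C9 breaks and C9-N3 forms, and the four reacting atoms C9, C4, C2 and N3 make up a ring of four atoms at the transition state.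

The forecaster reasoned that the migrating methylene would have to travel along the outside of the linear cyano group, so that smooth overlap all the way should be out of reach. It expected C4-C9 to be largely broken at the saddle point. The forecaster thought that the hydroxyl oxygen and the cyano group would steady the developing character on C4, and that opening the small ring would help as well. The forecaster argued that building the cumulated unit into a five-membered ring should be costly, and that the cyano group would have to bend at C2 on the way. It therefore expected a barrier of the kind that goes with a thermal rearrangement needing almost homolytic cleavage. On geometry, the forecaster reasoned that the nitrogen lone pair would become available only once the cyano group bends. It expected C4-C9 to be stretched and C9-N3 to be still long, and it guessed a central transition state.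

Now the calculation, geometry before energy. It starts from C4-C9 measuring 1.51 Å at the reactant end of the path and ends with C9-N3 measuring 1.47 Å at the product end of the path. Between these lies one saddle point with a single imaginary frequency of 258i cm-1, and the path runs in one stage. The distances there come out as 2.28 Å for C9-N3 and 2.05 Å for C4-C9 at the transition state. In the motion across the saddle both bonds take part: of the stretching of the two forming and breaking bonds in the imaginary mode, C4-C9 makes up 53%, and of the stretching of the two forming and breaking bonds in the imaginary mode, C9-N3 makes up 47%.

How far has each bond changed at that point? A convention is needed here: bond orders are Wiberg bond orders in the IAO basis and charges are IAO charges, at B3LYP-D3(BJ)/def2-SVP. The calculation gives a C4-C9 bond order of 0.39 at the transition state and a C9-N3 bond order of 0.29. Expressed as progress, C4-C9 has made 59% of its change in bond order, whereas C9-N3 has made 26% of its change in bond order. As for the sequence, along the path C9-N3 lags behind C4-C9. The calculation also gives a synchronicity of 0.61 at the transition state, and on average the two forming and breaking bonds stand at 43% of their change in bond order at the transition state. Two neighbouring bonds respond too, with an O7-C4 bond order of 1.17 and a C2-N3 bond order of 2.17, and over the whole step C2-C4 rises from a single to a double bond.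

What happens to the charges on the carbon that the forecaster singled out? The calculation gives C4 with a charge of 0.18 e at the reactant end of the path and then C4 with a charge of 0.32 e at the transition state. The migrating carbon goes from C9 with a charge of -0.25 e at the reactant end of the path to C9 with a charge of -0.30 e at the transition state.

How high is the climb? The convention for energies comes before the answer: what follows is electronic energy at M06-2X/def2-TZVP on geometries from B3LYP-D3(BJ)/def2-SVP in the gas phase wherever nothing else is named, with each barrier counted from the minimum at the reactant end of the path. The calculation gives a barrier of 86.7 kcal/mol in electronic energy above the minimum at the reactant end of the path at M06-2X/def2-TZVP//B3LYP-D3(BJ)/def2-SVP in the gas phase. Across the three methods applied to this geometry, the same saddle point gives a barrier in electronic energy above the minimum at the reactant end of the path in the gas phase of 81.1 kcal/mol at B3LYP-D3(BJ)/def2-SVP, 84.7 kcal/mol at ωB97M-V/def2-TZVP and 86.7 kcal/mol at M06-2X/def2-TZVP. The five-membered ring at the other end of the path is reached with a reaction energy of 58.6 kcal/mol in electronic energy between the minima at the two ends of the path at M06-2X/def2-TZVP//B3LYP-D3(BJ)/def2-SVP in the gas phase.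

The verdicts follow, guess by guess. On the height of the climb: the blind forecast of 52.0 kcal/mol for the barrier in electronic energy above the minimum at the reactant end of the path at M06-2X/def2-TZVP//B3LYP-D3(BJ)/def2-SVP in the gas phase came out 34.7 kcal/mol too low. On the bond to nitrogen: the blind forecast of 2.05 Å for C9-N3 at the transition state came out 0.23 Å too short. On the ring bond that opens: the forecast of 2.15 Å for C4-C9 came out 0.10 Å too long, which counts as a hit. On where the saddle point lies along the path: the blind forecast that the transition state would be central holds: the transition state is central.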